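The reactant is an amine oxide: one nitrogen carries an ethynyl group, a vinyl group, a hydrogen and an oxide oxygen, with a formal positive charge on nitrogen and a formal negative charge on oxygen. In the product the ethynyl group sits on oxygen, and the nitrogen keeps its hydrogen and its vinyl group. The labelled reaction is `C#[C:9][N@H+:4](C=C)[O-:3]>>C#[C:9][O:3][NH:4]C=C`. O3-C9 forms and N4-C9 breaks.

Atom by atom, the IAO charge, at B3LYP-D3(BJ)/def2-SVP, in e at the reactant end of the path, then at the transition state, then at the product end: N4 0.18, 0.08, -0.17; C9 0.04, 0.11, 0.17; O3 -0.65, -0.40, -0.22.

N4 is the nitrogen at the centre of the drawing, bonded to the vinyl group, the hydrogen, the oxide oxygen and the ethynyl carbon, and drawn with the formal positive charge; in the calculation, the largest shift toward negative charge among the labelled atoms on the way to the transition state is N4's: 0.10 e. O3 is the oxide oxygen, bonded in the reactant to N4 alone and drawn with the formal negative charge; among the labelled atoms O3 has become more positive by 0.25 e on the way to the transition state, more than any other. Of the whole shift in charge on the labelled atoms about half lies before the transition state.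

Bond by bond, the Wiberg order (IAO basis, at B3LYP-D3(BJ)/def2-SVP) at the reactant end of the path, the transition state, the product end: O3-C9 0.07, 0.55, 1.14; N4-C9 0.99, 0.84, 0.01.

C9 is the inner carbon of the ethynyl group, the atom that leaves nitrogen for oxygen while the triple bond to the terminal carbon stays as drawn. Both changing bonds meet at this carbon, and of the bonds that form or break, O3-C9, which forms, has come furthest at the transition state, 44% of its change in bond order, and N4-C9, which breaks, least, 15%. In the mode that belongs to the single imaginary frequency of 403i cm-1 at the transition state, O3-C9 has the largest share of the stretching of the two forming and breaking bonds: 92%.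

For the passage of the ethynyl group from nitrogen to oxygen the computed path has a barrier in electronic energy above the minimum at the reactant end of the path at ωB97M-V/def2-TZVP//B3LYP-D3(BJ)/def2-SVP in the gas phase that comes to 23.8 kcal/mol.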